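Look at the groups on the reacting atoms in this step: `COC(=O)C[C:4](COC/[CH:1]=[CH:3]/[CH:8]=[CH2:9])=[CH2:6]>>COC(=O)C[C@@:4]12COC[C@H:1]1[CH:3]=[CH:8][CH2:9][CH2:6]2`. C4 carries a methylene group that bears the ester group, and it also carries a methylene group of the ether link. C4 is doubly bonded to C6, and C6 is a methylene end. C1 stands at one end of a chain of two conjugated double bonds, C1 to C3 and C8 to C9, and C9 is a methylene end as well. One carbon, the oxygen and one carbon join C1 to C4.

So what must happen? C9-C6 forms and C1-C4 forms. C8-C3 rises to a double bond. C9-C8, C3-C1 and C6-C4 each drop to a single bond. You can count the rings in the drawn product: one six-membered carbon ring and one five-membered ring that holds the oxygen. The step drawn here, read from left to right, is an intramolecular Diels-Alder reaction.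

Now follow a forecaster who had only the structures in front of it. What height should the barrier have? The forecaster judged the step largely unactivated. It reasoned that the ester group would pull only weakly from its place one methylene away from C4. The forecaster thought the short link would cost energy in bringing C1 and C4 together. It expected the trans approach to cost a little extra.

Which bond should move ahead? The forecaster reasoned that C4 would be the harder end to bond, since it would become quaternary. It expected C9-C6 to change before C1-C4. And how should the path look? The forecaster expected a single stage with no intermediate on the way. It expected a central transition state with both bonds partly formed.

Now turn to the calculation. Unless something else is named, an energy here is an electronic energy at B3LYP-D3(BJ)/def2-SVP in the gas phase, and a barrier is counted from the minimum at the reactant end of the path. By bond order is meant the Wiberg bond order in the IAO basis.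

Where does the transition state lie? The transition state comes at 47% of the stretch of the path in which the bonds change. Put your finger on C9-C6 and C1-C4 on the computed path: at 47% of the stretch of the path in which the bonds change the electronic energy at B3LYP-D3(BJ)/def2-SVP in the gas phase is 17.3 kcal/mol above the minimum at the reactant end of the path, with C9-C6 at 2.26 Å (bond order 0.38), C1-C4 at 2.24 Å (0.31). The blind forecast that the transition state would be central does not hold: judged by how far the bond changes have come, the transition state is early.

For the course of each new bond, C9-C6 reaches half of its change at 54% of the stretch of the path in which the bonds change, and C1-C4 reaches half of its change at 58% of that stretch. As for the sequence, the blind forecast that C9-C6 would change before C1-C4 along the path stays open: the calculation does not settle it. The forecast that the path would run in one stage holds: the path has a single stage.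

How high is the climb? The calculation gives a barrier of 17.3 kcal/mol in electronic energy above the minimum at the reactant end of the path at B3LYP-D3(BJ)/def2-SVP in the gas phase. Beside it stands a barrier of 21.3 kcal/mol in electronic energy above the minimum at the reactant end of the path at ωB97M-V/def2-TZVP//B3LYP-D3(BJ)/def2-SVP in the gas phase. The blind forecast of 28.0 kcal/mol for the barrier in electronic energy above the minimum at the reactant end of the path at B3LYP-D3(BJ)/def2-SVP in the gas phase came out 10.7 kcal/mol too high.

Then look again at C9-C6 and C1-C4: at 99% of the stretch of the path in which the bonds change the electronic energy at B3LYP-D3(BJ)/def2-SVP in the gas phase is 21.4 kcal/mol below the minimum at the reactant end of the path, with C9-C6 at 1.64 Å (bond order 0.97), C1-C4 at 1.69 Å (0.88). At 99% of that stretch the path is not yet at its end: the energy there lies 13.7 kcal/mol above the minimum at the product end of the path. For the whole step the calculation finds a -35.1 kcal/mol reaction energy in electronic energy between the minima at the two ends of the path at B3LYP-D3(BJ)/def2-SVP in the gas phase.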